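`CC[C:6]#[N+:2][CH2-:7].c1csc([C:3]#[CH:4])c1`

An ethyl group sits on C6 of the first partner and a thiophene ring on C3 of the second, while the other two reacting carbons, C7 and C4, carry hydrogen alone. In the first partner, `[CH2-:7][N+:2]#[C:6]CC`, C6 is triply bonded to N2, N2 bears the formal positive charge, and C7 on the other side of N2 is a methylene end with the formal negative charge. In the second partner, `[CH:4]#[C:3]c1cccs1`, C3 and C4 share a triple bond, and C4 is the terminal carbon of the alkyne. The reaction is drawn as `CC[C:6]#[N+:2][CH2-:7].c1csc([C:3]#[CH:4])c1>>CC[C:6]1=[N:2][CH2:7][C:3](c2cccs2)=[CH:4]1`.

As drawn, from left to right, this step is a 1,3-dipolar cycloaddition of a nitrile ylide to an alkyne.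

Two bonds form, C6-C4 and C7-C3. Each joins an end of the first partner to an end of the second, so a ring closes. The product, `CC[C:6]1=[N:2][CH2:7][C:3](c2cccs2)=[CH:4]1`, holds a five-membered ring made up of four carbons and one nitrogen. In that drawing the ethyl group stays on C6 and the thiophene ring on C3, the methylene end has become a ring member between N2 and C3, and C4-C3 and C6-N2 are drawn as double bonds. The formal charges of the first partner are gone.

What the drawing leaves open is how high the path climbs between its two ends, where on that path the transition state lies, and how far the bonds have come there. For the account that now runs along the path, here the level is B3LYP-D3(BJ)/def2-SVP in the gas phase, energies are told in electronic energy and a barrier is measured from the complex of the two partners, save where something else is named. In the same way, by bond order is meant the Wiberg bond order in the IAO basis. The path runs in one stage.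

How high is the barrier? The calculation gives a 9.0 kcal/mol barrier at B3LYP-D3(BJ)/def2-SVP in the gas phase, in electronic energy, above the complex of the two partners. Beside it stands an 11.3 kcal/mol barrier at ωB97M-V/def2-TZVP//B3LYP-D3(BJ)/def2-SVP in the gas phase, in electronic energy, above the complex of the two partners.

Where does the transition state lie? The transition state comes at 29% of the stretch of the path in which the bonds change. The atoms to look at there are C6 and C4 on one side of the closing ring, and C7 and C3 on the other. At 29% of the stretch of the path in which the bonds change, the electronic energy at B3LYP-D3(BJ)/def2-SVP in the gas phase is 9.0 kcal/mol above the complex of the two partners, with C6-C4 at 2.34 Å (bond order 0.24), C7-C3 at 2.66 Å (0.15). How far have the bond changes come at this point? Judged by how far the bond changes have come at the transition state, 18% on average (under 40% early, over 60% late), the transition state is early; the per cent of the stretch says where it lies on the way, which is another measure.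

Beyond the saddle point, the atoms to look at remain the same four carbons, C6, C4, C7 and C3. At 75% of the stretch of the path in which the bonds change, the electronic energy at B3LYP-D3(BJ)/def2-SVP in the gas phase is 29.6 kcal/mol below the complex of the two partners, with C6-C4 at 1.83 Å (bond order 0.86), C7-C3 at 1.96 Å (0.75). The point at 75% of that stretch is not the path's end: its energy stands 61.0 kcal/mol above the minimum at the product end of the path. The step has a reaction energy of -90.6 kcal/mol at B3LYP-D3(BJ)/def2-SVP in the gas phase, in electronic energy, between the minima at the two ends of the path.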